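`C[c:3]1nc(NC2CCS(=O)(=O)CC2)[n:7][c:2](-[n:1]2[c:4]([CH3:11])nc[cH:5]2)[c:8]1[N+:9]([O-])=[O:10]`

This molecule has two aromatic rings, a pyrimidine and an imidazole, and a single bond joins them, running from imidazole nitrogen N1 to pyrimidine carbon C2. The pyrimidine also carries a methyl group on C3, a nitro group on C8, and an amino link on the carbon beside N7. That link leads to a saturated sulfone ring, which lies away from the join and simply rides along.

`C[c:3]1nc(NC2CCS(=O)(=O)CC2)[n:7][c:2](-[n:1]2[c:4]([CH3:11])nc[cH:5]2)[c:8]1[N+:9]([O-])=[O:10]`

The moving part is the bond N1-C2, with the imidazole swinging about it against the pyrimidine. What happens here is the passage of two joined aromatic rings through one plane. Of the four atoms beside the axis, C5 bears a hydrogen, C4 bears a methyl group, N7 is bare and C8 bears a nitro group. Going through the plane brings C4 past N7 and C5 past C8.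

The forecaster began from the imidazole sitting on C2 of a very electron-poor pyrimidine, and judged this flat form the easier of the two possible flat arrangements, with the methyl on C4 pointing at N7, which has only a lone pair and no hydrogen, and the small H5 on C5 pointing at the nitro side. That methyl against N7 was expected to cost only a modest clash, partly relieved by a methyl hydrogen lying in the plane and by angle splaying. The main cost, in the forecaster's view, lay in H5 meeting the nitro group, which is wedged between the methyl on C3 and the imidazole and ought therefore to be turned far out of the pyrimidine plane already. The forecaster pictured it staying roughly perpendicular in the flat form, showing its nitrogen edge to H5 with the oxygens above and below, a tight but tolerable contact that might even gain a little attraction between the polarised H5 and O10. Conjugation between the imidazole nitrogen lone-pair system and the electron-poor ring was thought to favour flatness somewhat and offset part of the strain. The forecaster therefore took the start to be strongly but incompletely twisted. A barrier of middling height was the forecast, born of the combined crowding on both sides, with bending of the exocyclic bonds absorbing part of it.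

Now the calculation, with the shape first. Only this passage was computed, not the one that brings C4 past C8. The twist of one ring against the other reads 2° at the transition state, against about 40° in the first minimum and about 40° in the second minimum. For the twist at the start the guess was 60°, about 20° too wide. At the transition state the torsion C4-N1-C2-C8 comes to 178°. At the transition state H11···N7 is down to 2.60 Å. H5···N9 at 2.25 Å is the closest contact on its side at the transition state. The angle C4-N1-C2 stays at 127° throughout. N1-C2 keeps the value 1.40 Å from start to end. The motion takes a turn about C8-N9 with it.

The energies come next. Barriers are gas-phase electronic energies above the starting form; a free energy is named as such. In place of DFT stands OrbMol v2, a neural network potential whose teacher was ωB97M-V/def2-TZVPD; only one starting conformer was followed. The calculation locates a saddle point 3.7 kcal/mol above the start in electronic energy. Along the same path it gives a barrier of 4.4 kcal/mol in free energy (298 K, Grimme's low modes). 0.1 kcal/mol in electronic energy parts the two ends, which count as level. In free energy the end lies at 0.4 kcal/mol against the start. For the barrier the guess was 5.0 kcal/mol, 1.3 kcal/mol too high.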